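The forecaster had before it only the drawn reaction, `CC(N)([C:1](C)=[O:7])[CH2:4][OH:8]>>CC(N)([CH:1](C)[OH:7])[CH:4]=[O:8]`, the list of bonds that change, and the name of the method and the medium. It had no geometry, no energy and no bond order. What can be read from the drawing is this. The reactant `C[C:1](=[O:7])C(C)(N)[CH2:4][OH:8]` carries a ketone group at C1 and a hydroxymethyl group at C4, both attached to one quaternary carbon that also bears a methyl and an amino group. In the product `C[CH:1]([OH:7])C(C)(N)[CH:4]=[O:8]` the roles are exchanged. H4 leaves C4 and arrives at C1, and H8 leaves O8 and arrives at O7. C1-H4 forms and O7-H8 forms, while C4-H4 breaks and O8-H8 breaks. C4-O8 rises to a double bond, and C1-O7 drops to a single bond.

From these structures the forecaster reasoned that H4 would travel as a hydride and H8 as a proton in one motion. It pictured a doubly bridged arrangement, with H4 expected between the two carbons and H8 expected between the two oxygens. The forecaster argued that the hydride would have to give up its bonding to C4 before it could win bonding at C1, and that this should be costly. The coupled proton transfer was expected to help the hydride on its way, but the forecaster thought that it would add a cost of its own in a small ring. The methyl group on C1 was thought to make that carbon a poorer acceptor of hydride, which should push the barrier up somewhat. The barrier was expected to stay in the range of combined hydride and proton shifts in a neutral molecule without a medium. The forecaster judged that the change from ketone to aldehyde and the change from primary to secondary alcohol would roughly cancel, so the saddle point should lie near the midpoint. Both travelling hydrogens were therefore expected about midway between their partners. The new bond of H4 to carbon should then be stretched beyond a normal bond, and the hydroxyl bond should have the length of a proton in flight between two oxygens.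

The geometry comes first. In the optimised saddle point the reacting atoms form a ring of six atoms, and the structure has a single imaginary frequency of 1296i cm-1. The hydride side is described by a C4-H4 distance of 1.39 Å at the transition state, set against a C4-H4 distance of 1.11 Å at the reactant end of the path. On the accepting carbon the optimised structure has a C1-H4 distance of 1.56 Å at the transition state; the forecast of 1.35 Å for C1-H4 is 0.21 Å shorter than the calculated value. The proton side starts from an O8-H8 distance of 0.97 Å at the reactant end of the path. At the saddle point the calculation finds an O8-H8 distance of 1.42 Å at the transition state. The forecast of 1.20 Å for O8-H8 is 0.22 Å shorter than the calculated value. Its partner oxygen is reached with an O7-H8 distance of 1.08 Å.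

How far each bond has come is a matter of bond orders, and here by bond order is meant the Wiberg bond order in the IAO basis, by charge the IAO charge, at B3LYP-D3(BJ)/def2-SVP. For the two bonds of the proton, O8-H8 stands at 71% of its change in bond order at the transition state, and O7-H8 stands at 70% of its change in bond order. For the two bonds of the hydride, C4-H4 stands at 47% of its change in bond order, and C1-H4 stands at 38% of its change in bond order. Over the whole set, the four forming and breaking bonds have made 56% of their change in bond order on average. Concerning the place of the saddle point on the path, the blind forecast that the transition state would be central holds: the saddle point is central.

The energy remains. As a convention, what follows is electronic energy at ωB97M-V/def2-TZVP on geometries from B3LYP-D3(BJ)/def2-SVP in the gas phase wherever nothing else is named, with each barrier counted from the minimum at the reactant end of the path. The two minima are separated by a 2.8 kcal/mol reaction energy in electronic energy between the minima at the two ends of the path at ωB97M-V/def2-TZVP//B3LYP-D3(BJ)/def2-SVP in the gas phase. The climb to the saddle point comes out as a barrier of 56.5 kcal/mol in electronic energy above the minimum at the reactant end of the path at ωB97M-V/def2-TZVP//B3LYP-D3(BJ)/def2-SVP in the gas phase. On that height, the blind forecast of 48.0 kcal/mol for the barrier in electronic energy above the minimum at the reactant end of the path at ωB97M-V/def2-TZVP//B3LYP-D3(BJ)/def2-SVP in the gas phase lies 8.5 kcal/mol under the calculated value.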